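Acetic acid, a carboxylic acid with a methyl group on its carbonyl carbon, meets an imine that carries one hydrogen on nitrogen and a methyl group on its carbon: `C[C:1](O)=[O:4].[H]/[N:5]=[CH:8]/C>>C[C@:1]1(O)[O:4][NH:5][C@@H:8]1C`. The product as drawn is a four-membered ring that holds two carbons, one oxygen and one nitrogen. Two bonds form, C1-C8 and O4-N5. As for the starting point, where the path begins, the two partners lie side by side in one complex.

In e, and in the order reactant end of the path, transition state, product end, the labelled atoms bear these IAO charges, at B3LYP-D3(BJ)/def2-SVP: C8 0.07, -0.08, -0.02; N5 -0.43, -0.23, -0.24; O4 -0.46, -0.54, -0.37; C1 0.54, 0.51, 0.42. C8 is the imine carbon, which bears one hydrogen and a methyl group and is joined to N5 by the drawn double bond; the largest shift toward negative charge among the labelled atoms on the way to the transition state is C8's: 0.15 e. N5 is the imine nitrogen, with a single hydrogen as its only substituent besides C8, and on the way to the transition state N5 has become more positive by 0.20 e: the largest such shift among the labelled atoms.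

Again reactant end, transition state, product end of the path: the Wiberg orders (IAO basis, at B3LYP-D3(BJ)/def2-SVP) of the bonds that change: C1-C8 0.00, 0.57, 0.94; O4-N5 0.00, 0.48, 0.97; C8-N5 1.97, 1.24, 0.98; C1-O4 1.79, 1.16, 0.90. Over the bonds that form or break (C1-C8 and O4-N5), and not over those that only change their order, the synchronicity at the transition state comes to 0.90; at 1 all of them would have gone through the same share of their change in bond order. At the transition state the four reacting atoms, the carbonyl pair of the acid and the imine pair, make up a ring of four atoms. The hydroxyl group and the methyl group of the acid stay on the ring carbon that was the carbonyl carbon, and the hydrogen on the nitrogen stays where it was drawn. The Wiberg orders of an atom's own changing bonds, summed at the reactant end of the path, then at the transition state, then at the product end: C8 (C1-C8 and C8-N5): 1.97, 1.81, 1.92, with its lowest value at the transition state; N5 (O4-N5 and C8-N5): 1.97, 1.72, 1.95, with its lowest value at the transition state.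

For this closure of the carbonyl group onto the imine group the calculation finds a barrier in electronic energy above the separated molecules at ωB97M-V/def2-TZVP//B3LYP-D3(BJ)/def2-SVP in the gas phase that comes to 91.4 kcal/mol.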